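`CC(C)(C)/[CH:5]=[CH:4]/[CH2:2][SiH:3](C)C`

What does one change of group at the receiving carbon do to the shift of a silicon atom along a three-carbon chain? The single change is the group on C5: the tert-butyl member `C[SiH:3](C)[CH2:2]/[CH:4]=[CH:5]/C(C)(C)C` carries a tert-butyl group there, and the 1,3-dioxolan-2-yl member `C[SiH:3](C)[CH2:2]/[CH:4]=[CH:5]/C1OCCO1` carries a five-membered ring with two oxygen atoms. All else is common to the two structures. Si3 bears two methyl groups and one hydrogen, and it starts on C2, across the chain from C5.

The step is `CC(C)(C)/[CH:5]=[CH:4]/[CH2:2][SiH:3](C)C>>CC(C)(C)[C@H:5]([SiH:3](C)C)[CH:4]=[CH2:2]` for the tert-butyl member and `C[SiH:3](C)[CH2:2]/[CH:4]=[CH:5]/C1OCCO1>>C[SiH:3](C)[C@H:5](C1OCCO1)[CH:4]=[CH2:2]` for the other. In both, Si3-C5 forms and Si3-C2 breaks, while C2-C4 rises to a double bond and C4-C5 drops to a single bond. The varied group therefore sits directly on an atom that gains a bond. Three questions are open. How high is the barrier in each member? How far has each bond to silicon come at the transition state, and what charge sits on the two carbons between which Si3 moves? Where does the step end?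

Energies are given in electronic energy at ωB97M-V/def2-TZVP//B3LYP-D3(BJ)/def2-SVP in the gas phase, unless something else is named, and a barrier is counted from the reactant at its lowest located minimum. For the barrier, from the tert-butyl member to the 1,3-dioxolan-2-yl member the barrier in electronic energy above the reactant at its lowest located minimum at ωB97M-V/def2-TZVP//B3LYP-D3(BJ)/def2-SVP in the gas phase goes down by 1.6 kcal/mol, from 49.9 kcal/mol to 48.3 kcal/mol.

Now the transition states, where by bond order is meant the Wiberg bond order in the IAO basis, by charge the IAO charge, at B3LYP-D3(BJ)/def2-SVP. The group stands on C5, and the bond to ask about is Si3-C5, then Si3-C2. How do these two compare within each member? In the calculation, at the transition state of the tert-butyl member, Si3-C5 is less advanced than Si3-C2. Turning to the other member, at the transition state of the 1,3-dioxolan-2-yl member, Si3-C5 is less advanced than Si3-C2. As for the place of the saddle point along the path, the transition state is central in both members. Setting the members side by side, the two members are about the same in the share of its change in bond order that Si3-C5 has made, the share of its change in bond order that Si3-C2 has made and the charge on Si3, all at the transition state.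

The carbon that bears the group comes next, and there the charge on C5 at the transition state of the tert-butyl member, -0.27 e, is more positive than that at the transition state of the 1,3-dioxolan-2-yl member, -0.30 e. At the carbon that Si3 is leaving, the charge on C2 at the transition state of the tert-butyl member, -0.49 e, is more negative than that at the transition state of the 1,3-dioxolan-2-yl member, -0.46 e.

At the end of the step, the reaction energy in electronic energy between the separate, relaxed molecules of the two sides at ωB97M-V/def2-TZVP//B3LYP-D3(BJ)/def2-SVP in the gas phase for the tert-butyl member, 4.0 kcal/mol, is higher than that for the 1,3-dioxolan-2-yl member, 0.4 kcal/mol. Finally, the barrier in electronic energy above the reactant at its lowest located minimum at B3LYP-D3(BJ)/def2-SVP in the gas phase for the tert-butyl member, 52.1 kcal/mol, is higher than that for the 1,3-dioxolan-2-yl member, 50.3 kcal/mol.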